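Which bonds have to be made and broken in `c1ccc(O[C:8]([CH:4]=[C:6]=[O:2])=[O:10])cc1.C[C:3]#[CH:7]>>C[c:3]1[c:6](=[O:2])[cH:4][c:8](Oc2ccccc2)[o:10][cH:7]1`? No bond is lost outright in this step. Two bonds form, O10-C7 and C6-C3, and four drawn bonds change their order: C8-C4, O10-C8, C4-C6 and C7-C3. The step drawn here, read from left to right, is a [4+2] cycloaddition of an alpha-oxoketene with an alkyne to a 4H-pyran-4-one.

What are the two molecules? The ketene ester `[O:2]=[C:6]=[CH:4][C:8](=[O:10])Oc1ccccc1` is a phenyl ester of a ketene. Its ester carbon C8 is bonded to the phenoxy group, to the carbonyl oxygen O10 and to C4. The ketene unit runs from C4 through C6 to O2, with C6 in the middle. The alkyne `[CH:7]#[C:3]C` is propyne, whose triple bond joins C3 and C7.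

What stands at the reacting atoms? C7 is the terminal alkyne carbon and carries a hydrogen. C3 carries the methyl group. C4 carries one hydrogen and links the ester carbon C8 to the ketene carbon C6. C6 has O2 as its only substituent. O10 is bonded to C8 alone, and the phenoxy group stands on that same carbon.

Which end of the alkyne meets which end of the ketene ester? The hydrogen-bearing carbon C7 is joined to the carbonyl oxygen O10. The methyl-bearing carbon C3 is joined to the ketene carbon C6. The chain O10, C8, C4, C6 thus supplies four ring atoms, and C3 and C7 supply the other two.

What becomes of the old bonds as drawn? C8-C4 rises to a double bond. O10-C8 drops to a single bond, and so does C4-C6. C7-C3 goes from a triple bond to a double bond. O2 is drawn doubly bonded to C6 on both sides of the arrow.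

What does the product look like? It is `C[c:3]1[cH:7][o:10][c:8](Oc2ccccc2)[cH:4][c:6]1=[O:2]`, and its ring has six members, in the sequence C3, C6, C4, C8, O10, C7. The methyl group on C3 stands next to the carbonyl carbon C6. The hydrogen on C7 stands next to the ring oxygen O10, and the phenoxy group on C8 has O10 on one side and C4 on the other. C4 keeps its hydrogen, between C6 and C8. The phenyl ring of the phenoxy group is carried through unchanged.

Counted from the complex of the two partners, the energies are electronic, at B3LYP-D3(BJ)/def2-SVP in the gas phase; how far a bond has come is measured by the share made of its change in Wiberg bond order from end to end of the path. The step has a barrier of 22.5 kcal/mol and a reaction energy of -44.9 kcal/mol. At the saddle point O10-C7 measures 2.21 Å (bond order 0.18) and C6-C3 measures 2.12 Å (bond order 0.33).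

On the mean the two forming bonds have come 24% of their way at the saddle point; the 244 steps of its class computed alike show a median of 24%, eight of ten between 15% and 27%: this step lies inside that span. Up to a reaction energy of -58.4 kcal/mol, their median, these steps make up the more downhill half, with saddle points at a median of 23%; the other half at 25%: in this class the bonds have come less far at the saddle points of the more downhill steps; this step is of the less downhill half. Three classes computed alike, in the order of their median reaction energies, each with that median and with the median of how far the bonds have come at its saddle points: this step's own class, 244 steps: -58.4 kcal/mol, 24%; 32 steps of the kind a 1,3-dipolar cycloaddition of a nitrone to a thiocarbonyl group: -15.2 kcal/mol, 34%; 36 steps of the kind a [2+2] cycloreversion of a beta-lactam to an alkene and an isocyanate: +13.8 kcal/mol, 66%.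

Of every 100 steps of this step's class 0 have the bond in O10-C7's place further along at the saddle point, 67 the one in C6-C3's place, and in 33 the two are level or no call can be made; for this step no call can be made. Eight of ten or more of the steps of this step's class keep within 9 points of its median; allow for as much on a next step of the class; less far the more downhill that next step is. On the same geometries the more reliable ωB97M-V/def2-TZVP gives this step a barrier of 29.5 kcal/mol and a reaction energy of -40.2 kcal/mol. At ωB97M-V/def2-TZVP the median reaction energy for this step's class would be about -54 kcal/mol in place of -58.4 kcal/mol.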